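The forecaster thought at once that the left-hand molecule of this step should be a very reactive dipole: `C[N+:6](=[CH2:1])[CH2-:5].Fc1ccc([C:3]#[CH:8])cc1>>C[N:6]1[CH2:1][CH:8]=[C:3](c2ccc(F)cc2)[CH2:5]1`.

As drawn, from left to right, this step is a 1,3-dipolar cycloaddition of an azomethine ylide to an alkyne.

Partner A is `[CH2:1]=[N+:6]([CH2-:5])C`, which bears C1, C5 and N6, and partner B is `[CH:8]#[C:3]c1ccc(F)cc1`, which bears C3 and C8.

Which bonds must change? As drawn, C1-C8 and C5-C3 form, and the new ring holds five atoms: N6, C1, C8, C3 and C5. C1-N6 drops to a single bond, and C8-C3 drops to a double bond. N6 keeps its methyl group, and the fluorophenyl group stays on C3.

How high should the barrier be? The forecaster reasoned that partner A carried only a methyl group on nitrogen and had nothing stabilizing on either carbon end. It reasoned that the filled orbital of such a dipole would sit close to the empty orbital of partner B. The barrier above the separated molecules should then be small.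

Which forming bond should be the shorter at the saddle point? The forecaster reasoned that C1 and C5 were equivalent and that any difference would come from partner B. It reasoned that the aryl ring would polarize the triple bond toward C3 and leave C8 with the larger coefficient in the empty orbital. It expected C1-C8 to be the shorter of the two and C5-C3, at the aryl-bearing carbon, to be the longer.

Where on the path should the saddle point lie? The forecaster reasoned that a low barrier and a strongly exothermic step meant an early transition state, with both forming bonds still long.

Now to the energies of the calculation: unless the sentence names something else, read every energy as electronic energy at B3LYP-D3(BJ)/def2-TZVP on geometries from B3LYP-D3(BJ)/def2-SVP in the gas phase and every barrier as measured from the separated molecules. The path runs in one stage. The calculation finds a barrier of 3.1 kcal/mol in electronic energy above the complex of the two partners at B3LYP-D3(BJ)/def2-TZVP//B3LYP-D3(BJ)/def2-SVP in the gas phase. For the separated molecules, the saddle point comes with a barrier of -0.7 kcal/mol in electronic energy above the separated molecules at B3LYP-D3(BJ)/def2-TZVP//B3LYP-D3(BJ)/def2-SVP in the gas phase. The blind forecast of 5.0 kcal/mol for the barrier in electronic energy above the separated molecules at B3LYP-D3(BJ)/def2-TZVP//B3LYP-D3(BJ)/def2-SVP in the gas phase proved 5.7 kcal/mol too high. Counted from the separated molecules this barrier is negative: the two first bind to a complex 3.8 kcal/mol below them, and the saddle point still lies below where they started.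

What does the whole step release? Its two ends are set apart by a reaction energy of -78.2 kcal/mol in electronic energy between the separate, relaxed molecules of the two sides at B3LYP-D3(BJ)/def2-TZVP//B3LYP-D3(BJ)/def2-SVP in the gas phase.

How long are the forming bonds at the saddle point? The optimised structure has C1-C8 at 2.46 Å at the transition state. The forecast of 2.30 Å for C1-C8 proved 0.16 Å too short. The second forming bond stands with C5-C3 at 2.64 Å. The forecast of 2.55 Å for C5-C3 proved 0.09 Å too short, which counts as a hit. The finished ring has C1-C8 at 1.50 Å at the product end of the path and C5-C3 at 1.51 Å.

How much charge has crossed between the partners by then? By bond order is meant the Wiberg bond order in the IAO basis, by charge the IAO charge, at B3LYP-D3(BJ)/def2-SVP. Partner A has given up 0.17 e of charge at the transition state, and partner B has taken up 0.17 e of charge at the transition state.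

How far have the bonds themselves come? The two new ones stand at a bond order of 0.22 for C1-C8 at the transition state and a bond order of 0.14 for C5-C3. The old triple bond shows a bond order of 2.62 for C8-C3. The two bonds to nitrogen show a bond order of 1.33 for C1-N6 and a bond order of 1.39 for N6-C5. In terms of the full change, C1-C8 has made 19% of its change in bond order, and C5-C3 has made 13% of its change in bond order. The pair of forming bonds comes with a synchronicity of 0.81 at the transition state. The two forming bonds have made 16% of their change in bond order on average at the transition state. On the position of the saddle point along the path, the blind forecast that the transition state would be early holds: the saddle point is early.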